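Take the two sides as drawn, and start with the groups on the reacting atoms: `C/[CH:1]=[N+:3](/C)[O-:6].COC[C:4](C(F)F)=[O:9]>>COC[C@:4]1(C(F)F)[O:6][N:3](C)[C@H:1](C)[O:9]1`. As drawn, from left to right, this step is a 1,3-dipolar cycloaddition of a nitrone to a carbonyl group.

What do you find on the left? The nitrone carries a hydrogen and a methyl group on C1, which is double-bonded to N3. N3 bears the formal positive charge, a second methyl group and O6, and O6 bears the formal negative charge. The other molecule is a ketone: C4 is double-bonded to O9 and holds a methoxymethyl group and a difluoromethyl group.

And on the right? You see one neutral molecule built around a five-membered ring of two carbons, two oxygens and one nitrogen. Which bonds are new? Two of them: C1-O9 forms and O6-C4 forms. Which bonds are gone? Only the double bonds as such: C1-N3 drops to a single bond and O9-C4 drops to a single bond. What sits at the two carbons now? C1 holds its hydrogen, its methyl group, N3 and O9; C4 holds O6, O9 and its two carbon groups. The drawing gives each of these carbons a defined configuration.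

Electronic energies in the gas phase are used throughout; a reaction energy is the difference between the separate, relaxed molecules of the two sides; the two levels differ in how the energy is computed, not in the structures: the geometries are those of B3LYP-D3(BJ)/def2-SVP. For this step the calculation gives a reaction energy of -15.3 kcal/mol at B3LYP/def2-SVP and of -22.7 kcal/mol at B3LYP-D3(BJ)/def2-SVP: a shift of -7.4 kcal/mol. Over 39 counted steps of this class, the median shift is -6.6 kcal/mol, with eight of ten between -7.5 kcal/mol and -5.2 kcal/mol; among those counted, this step lies inside that span. With a further step of this class in hand, its reaction energy at B3LYP/def2-SVP less 6.6 kcal/mol stands for the one at B3LYP-D3(BJ)/def2-SVP, usually to within 1.4 kcal/mol, that span's farthest reach from its median; the margin tells how well the one level can stand in for the other in this class, not how accurate either is. On this step: -15.3 kcal/mol less 6.6 kcal/mol gives -21.9 kcal/mol, against -22.7 kcal/mol at B3LYP-D3(BJ)/def2-SVP, 0.8 kcal/mol away, inside the margin; if the 6.6 kcal/mol is left out, the gap comes to 7.4 kcal/mol.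

How often such an estimate holds was counted on some computed cases of the class; for further cases it may hold less often.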